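Take the bonds to be made and broken in this reaction: `COC(=O)[c:9]1oc(=O)[cH:8][cH:5][cH:1]1.CC(=O)[C:7]#[CH:3]>>COC(=O)[C@:9]12OC(=O)[C@H:8]([CH:5]=[CH:1]1)[CH:3]=[C:7]2C(C)=O`. C8-C3 and C9-C7 form, and the drawing has no bond that breaks. What else changes? C5-C1 rises to a double bond, C8-C5 and C1-C9 drop to single bonds, and C3-C7, a triple bond as drawn, is a double bond in the product. The pyrone ring has six atoms. C9 carries the ester group and C7 carries the acetyl group. In the product you find C8 and C9 joined through three bridges: the ring oxygen with the carbonyl carbon, C5 with C1, and C3 with C7. The step drawn here, read from left to right, is a Diels-Alder reaction of a 2-pyrone with an alkyne.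

Now your questions. How high is the barrier of this step? Is that one number, or does it depend on the kind of energy you quote and on the point you count from? Let us take these in turn, and keep in mind that every value belongs to one and the same saddle point.

You need a convention for a start: barriers are counted from the separated molecules; unless something else is named they are given in electronic energy, in the gas phase, at ωB97M-V/def2-TZVP//B3LYP-D3(BJ)/def2-SVP. On that footing the calculation gives a barrier of 18.5 kcal/mol in electronic energy above the separated molecules at ωB97M-V/def2-TZVP//B3LYP-D3(BJ)/def2-SVP in the gas phase.

What happens with zero-point energy? You get a barrier of 19.3 kcal/mol in electronic energy with zero-point energy above the separated molecules at ωB97M-V/def2-TZVP//B3LYP-D3(BJ)/def2-SVP in the gas phase. And enthalpy? Here you have a barrier of 18.8 kcal/mol in enthalpy above the separated molecules at ωB97M-V/def2-TZVP//B3LYP-D3(BJ)/def2-SVP in the gas phase. Now go to free energy, where the saddle point stands at a barrier of 33.0 kcal/mol in free energy (harmonic, 1 atm) above the separated molecules at ωB97M-V/def2-TZVP//B3LYP-D3(BJ)/def2-SVP in the gas phase. What about the low modes? Treated after Grimme, they bring a barrier of 33.5 kcal/mol in free energy (low modes after Grimme, 1 atm) above the separated molecules at ωB97M-V/def2-TZVP//B3LYP-D3(BJ)/def2-SVP in the gas phase. A standard state is the reference concentration at which each species is taken when a free energy is quoted, given as a gas pressure or as a molarity of dissolved species. Take the molar one, and the harmonic treatment comes to a barrier of 31.1 kcal/mol in free energy (harmonic, 1 M) above the separated molecules at ωB97M-V/def2-TZVP//B3LYP-D3(BJ)/def2-SVP in the gas phase. With the low modes after Grimme, that reference brings a barrier of 31.6 kcal/mol in free energy (low modes after Grimme, 1 M) above the separated molecules at ωB97M-V/def2-TZVP//B3LYP-D3(BJ)/def2-SVP in the gas phase.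

Next question: from where do you count? So far your zero has been the separated molecules. The two partners also form a complex, and that complex is a starting point of its own. Counted from the complex of the two partners the barrier in electronic energy at B3LYP-D3(BJ)/def2-SVP in the gas phase is 9.9 kcal/mol higher than counted from the separated molecules. Keep basis-set superposition in mind: with a double-zeta basis, partners that sit close use each other's basis functions, so the complex and the saddle point both come out a few kcal/mol too low relative to the separated molecules. Now put your zero on the complex. There you have a barrier of 25.8 kcal/mol in electronic energy above the complex of the two partners at ωB97M-V/def2-TZVP//B3LYP-D3(BJ)/def2-SVP in the gas phase. In free energy, the complex as zero brings a barrier of 28.7 kcal/mol in free energy (harmonic, 1 atm) above the complex of the two partners at ωB97M-V/def2-TZVP//B3LYP-D3(BJ)/def2-SVP in the gas phase. With the low modes after Grimme, you find a barrier of 27.4 kcal/mol in free energy (low modes after Grimme, 1 atm) above the complex of the two partners at ωB97M-V/def2-TZVP//B3LYP-D3(BJ)/def2-SVP in the gas phase.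

Where does the step lead? The path closes with a -28.8 kcal/mol reaction energy in electronic energy between the minima at the two ends of the path at B3LYP-D3(BJ)/def2-SVP in the gas phase. The product end carries a -33.6 kcal/mol reaction energy in electronic energy between the minima at the two ends of the path at ωB97M-V/def2-TZVP//B3LYP-D3(BJ)/def2-SVP in the gas phase.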